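Let us start at the reactant end, with both molecules intact on the board. On the left we draw `CC[C:1](C)=[N+:6]=[N-:9]`: C1 bears an ethyl and a methyl group and is double-bonded to N6, which carries the formal positive charge, and N6 is double-bonded to the terminal N9, which carries the formal negative charge. On the right we draw `COC[C:2]#[CH:7]`: a triple bond between C2 and C7, where C7 is the end with the hydrogen and C2 holds the methoxymethyl group.

Now the product, `CC[C@@:1]1(C)[N:6]=[N:9][C:2](COC)=[CH:7]1`. Reading it against the two partners, we see what has to happen. C1-C7 forms. N9-C2 forms. C1-N6 drops to a single bond, and C7-C2 drops to a double bond. C1 ends up with four single bonds, to ethyl, methyl, N6 and C7, and becomes a stereocentre. Counting round the drawn product, C1, N6, N9, C2, C7 and back, we have a ring of five atoms.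

So what do we want to know as we walk from one end to the other? Where on the way does the transition state lie? How high is it? Do the bond changes come in one go or in separate stages? And how do the two closing contacts stand at the points where we stop to look?

We need conventions for the walk. For bonding, charges are IAO charges and bond orders are Wiberg bond orders in the IAO basis. For the energies, the level is B3LYP-D3(BJ)/def2-SVP in the gas phase and the energies are given in electronic energy, unless something else is named; a barrier is counted from the complex of the two partners.

Our opening stop is near the start of the stretch, and what we look at is the pair of gaps that must close, carbon to carbon on one side, nitrogen to carbon on the other: at 4% of the stretch of the path in which the bonds change the electronic energy at B3LYP-D3(BJ)/def2-SVP in the gas phase is 7.0 kcal/mol above the complex of the two partners, with C1-C7 at 2.55 Å (bond order 0.08), N9-C2 at 2.64 Å (0.06).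

Next we ask for the top of the hill. In the computed path, the transition state comes at 28% of the stretch of the path in which the bonds change. At that place the reacting atoms form a ring of five atoms, and judged by how far the bond changes have come, the transition state is early.

Now we go past the top and look again at the same two contacts, each with its length and its bond order: at 48% of the stretch of the path in which the bonds change the electronic energy at B3LYP-D3(BJ)/def2-SVP in the gas phase is 5.1 kcal/mol above the complex of the two partners, with C1-C7 at 1.97 Å (bond order 0.61), N9-C2 at 2.20 Å (0.45).

Each contact also has its own midpoint mark on the path. For the carbon-carbon contact, C1-C7 reaches half of its change at 42% of the stretch of the path in which the bonds change. For the nitrogen-carbon contact, N9-C2 reaches half of its change at 55% of that stretch.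

What about the question of stages? The calculation finds that along the path the bonds change in one stage.

That leaves the height. The path we have walked has an 11.6 kcal/mol barrier in electronic energy above the complex of the two partners at B3LYP-D3(BJ)/def2-SVP in the gas phase. On the same geometries, the second energy evaluation yields a 13.4 kcal/mol barrier in electronic energy above the complex of the two partners at ωB97M-V/def2-TZVP//B3LYP-D3(BJ)/def2-SVP in the gas phase.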